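On the board we have `C[N+:4](=[CH2:10])[CH-:7]/[CH:6]=[C:1](/F)[CH3:3]>>C[N:4]([CH3:10])/[CH:7]=[CH:6]\[C:1](F)=[CH2:3]`. Let us look at the left side. C3 is a methyl carbon holding H3, and it sits on C1, which also bears a fluorine. C1 is double-bonded to C6, and C6 is joined to C7. C7 carries the formal negative charge and is bonded to N4, which carries the formal positive charge. N4 bears a methyl group and is double-bonded to the methylene carbon C10.

As drawn, from left to right, this step is a [1,6] shift of hydrogen from a methyl group, cis to the dipole on the far carbon of the vinyl group, to the methylene end of a vinyl azomethine ylide, giving an N-methyl-1-aminodiene.

The drawing asks for one bond to form, H3-C10, and one to break, H3-C3. Around them the framework is redrawn: C3-C1 rises to a double bond, C6-C7 rises to a double bond, C1-C6 drops to a single bond and N4-C10 drops to a single bond. That leaves us with some open questions. How long are the two bonds to H3 at the saddle point? Which of them has come further? What charge does H3 carry on its way across? Where between the two ends does the transition state lie?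

We start with the distances. The optimised saddle point has 1.54 Å for H3-C10 and 1.28 Å for H3-C3 at the transition state. For comparison, the path starts with an H3-C3 distance of 1.12 Å at the reactant end of the path and finishes with an H3-C10 distance of 1.11 Å at the product end of the path.

Now we need a measure of progress, and by bond order is meant the Wiberg bond order in the IAO basis, by charge the IAO charge, at B3LYP-D3(BJ)/def2-SVP. The saddle point carries a bond order of 0.59 for H3-C3 at the transition state and a bond order of 0.34 for H3-C10. H3-C10 has covered 33% of the way to its product bond order, and H3-C3 has covered 34% of the way to its product bond order. At the transition state, H3-C3 and H3-C10 are about equally far along.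

Along the carbon chain, we find a bond order of 1.25 for C3-C1 at the transition state and a bond order of 1.36 for C6-C7. The remaining pair stands at a bond order of 1.46 for C1-C6 and a bond order of 1.21 for N4-C10.

As for the migrating atom, H3 has a charge of 0.14 e on H3 at the reactant end of the path and a charge of 0.14 e on H3 at the transition state.

Placing the saddle point on the path, the transition state is early, and along the path the bonds change in one stage.

How high is the climb, and where does the step end? Unless something else is named, barriers are counted from the minimum at the reactant end of the path and given in electronic energy, in the gas phase, at M06-2X/def2-TZVP//B3LYP-D3(BJ)/def2-SVP. The calculation gives a 6.2 kcal/mol barrier at M06-2X/def2-TZVP//B3LYP-D3(BJ)/def2-SVP in the gas phase, in electronic energy, above the minimum at the reactant end of the path. For the step as a whole, we have a -26.0 kcal/mol reaction energy at M06-2X/def2-TZVP//B3LYP-D3(BJ)/def2-SVP in the gas phase, in electronic energy, between the minima at the two ends of the path.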